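On seeing `n1n(-c2ccc(F)cc2)c2C=C3CCCC4([C@]3(Cc2c1)C)O[C@@H]([C@H](O4)C=C)[CH:4]=[CH2:3].[O-:6][N+:9]#[C:5]c1ccc(F)cc1>>c1(ccc(F)cc1)[C:5]1[CH2:3][C@H:4]([C@@H]2[C@@H](C=C)O[C@@]3(O2)[C@@]2(C)Cc4c(C=C2CCC3)n(-c2ccc(F)cc2)nc4)[O:6][N:9]=1`, the forecaster thought the terminal alkene essentially unactivated. It reasoned that the oxygen on the neighbouring ring carbon should withdraw only slightly through the sigma framework. It judged that the para-fluoro group of the nitrile oxide would have a very small effect, since its electronic effects should largely offset each other.

The reaction is a cycloaddition of a nitrile oxide to a terminal alkene.

C3 and C4 are the two carbons of the reacting alkene, and C3 is its terminal methylene. C5, N9 and O6 are the carbon, nitrogen and oxygen of the nitrile oxide. C3-C5 and C4-O6 are the new bonds, and in the product they close a ring of C3, C4, C5, N9 and O6. The second vinyl group of the substrate is unchanged in the product.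

How high should the barrier be? The forecaster reasoned that nitrile oxides should be reactive, on the mistaken premise that the linear unit gains much by bending, which in fact costs energy. It judged that the alkene and the fluorine would leave the intrinsic barrier nearly unchanged or raise it only slightly. It expected contact between the large substrate and the aryl ring of the nitrile oxide to lower the energy by more than the neighbouring ring at C4 would cost. The forecaster concluded that these terms should bring the barrier under the value it expected for small partners.

How long should the forming bonds be? The forecaster reasoned that a strongly exothermic step should have an early transition state. It expected both forming bonds to be long there. It expected C3-C5 to be the shorter of the two, because the nitrile carbon and the unhindered terminal carbon should approach each other more easily. It expected C4-O6 to stay further out, because of the substitution at C4.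

Both geometries and energies come from a neural network potential, OrbMol v2. The potential approximates ωB97M-V/def2-TZVPD. A small network trained on related steps at the potential's target DFT level corrected geometries and energies alike.

The scale is gas-phase electronic energy, from the separated molecules.

How high is the climb in the calculation? It comes out as a 10.1 kcal/mol barrier. The blind forecast of 10.0 kcal/mol for the barrier lies 0.1 kcal/mol under the calculated value. A single initial conformer underlies the barrier.

For the step as a whole, next comes a -53.4 kcal/mol reaction energy, between the isolated, relaxed molecules of the two sides.

GFN2-xTB gave both the charges and the Wiberg bond orders.

How far have the bonds changed at the transition state? The new bonds appear with a C3-C5 bond order of 0.26 in the transition structure and a C4-O6 bond order of 0.18. The bonds of the alkene and the nitrile oxide appear with a C3-C4 bond order of 1.69, a C5-N9 bond order of 2.05 and an N9-O6 bond order of 1.39. The substrate has given up electron density at the saddle point, and the fluorophenyl nitrile oxide has taken up electron density at the saddle point.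

What of the lengths? The optimised structures place C3-C5 at 1.51 Å at the path's product end and C4-O6 at 1.44 Å at the path's product end. The saddle point itself has C3-C5 at 2.17 Å at the transition state. The forecast of 2.22 Å for C3-C5 is 0.05 Å longer than the calculated value. For the carbon-oxygen bond, the same structure shows C4-O6 measuring 2.29 Å at the saddle point. The forecast of 2.40 Å for C4-O6 is 0.11 Å longer than the calculated value.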